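Start with what the forecaster could see, and what it could not. It had the structures, the bonds that change, the level and the medium; it had no number from the calculation. So put yourself in its place and look at the step as drawn: `COC(=O)[c:11]1[n:9][n:10][cH:5][n:4][n:7]1.c1csc([C:8]#[CH:6])c1>>COC(=O)[C@@:11]12[N:9]=[N:10][C@@H:5]([N:4]=[N:7]1)[C:8](c1cccs1)=[CH:6]2`. As drawn, from left to right, this step is a Diels-Alder reaction of an azine with an alkyne. Partner A is `COC(=O)[c:11]1[n:9][n:10][cH:5][n:4][n:7]1`, which bears N4, C5, N7, N9, N10 and C11, and partner B is `[CH:6]#[C:8]c1cccs1`, which bears C6 and C8.

What can you read off the drawing? Partner A is a six-membered ring with four nitrogens and two carbons. C11 carries the ester group, and C5 carries a hydrogen. Partner B is a terminal alkyne: C6 is the end carbon, and C8 bears the thiophene ring. Two bonds form, C11-C6 and C5-C8. In the product, N9-N10 and N7-N4 are drawn as double bonds, and C6-C8 is a double bond as well.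

Where should the bond making start? The forecaster reasoned that the ring nitrogens and the ester group would make the ring hungry for electrons. It mistakenly expected the ester group to make C11 the most electrophilic ring carbon, whereas such a π acceptor favours the far carbon, here C5. The forecaster thought that C6 would carry the larger share of the alkyne's occupied frontier orbital. It expected C11-C6 to be the shorter forming bond at the saddle point, with C5-C8 trailing at a longer distance. It guessed a length for each.

How high should the climb be? The forecaster thought that one ester group would give only moderate activation. It expected the thiophene ring to help somewhat. It guessed a barrier on that reasoning. And the look of the transition state? The forecaster reasoned that the reaction would release a great deal of energy. It concluded that the transition state would be early, with both forming bonds still long.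

Now you turn to the calculation, and first you need its convention: unless the sentence names something else, read every energy as electronic energy at ωB97M-V/def2-TZVP on geometries from B3LYP-D3(BJ)/def2-SVP in the gas phase and every barrier as measured from the separated molecules. How high is the barrier, then? One set of structures, the saddle point and the minima on both sides as optimised at B3LYP-D3(BJ)/def2-SVP, gives a barrier in electronic energy above the separated molecules in the gas phase of 9.9 kcal/mol at B3LYP-D3(BJ)/def2-SVP, 13.3 kcal/mol at M06-2X/6-31G(d), 16.5 kcal/mol at M06-2X/def2-TZVP, 14.7 kcal/mol at ωB97X-D/def2-SVP and 15.7 kcal/mol at ωB97M-V/def2-TZVP. The blind forecast of 22.0 kcal/mol for the barrier in electronic energy above the separated molecules at ωB97M-V/def2-TZVP//B3LYP-D3(BJ)/def2-SVP in the gas phase proved 6.3 kcal/mol too high.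

For the whole step, the calculation has a -44.7 kcal/mol reaction energy at ωB97M-V/def2-TZVP//B3LYP-D3(BJ)/def2-SVP in the gas phase, in electronic energy, between the separate, relaxed molecules of the two sides. What does a surrounding continuum do to the climb? At B3LYP-D3(BJ)/def2-SVP, in electronic energy, the SMD (solvation model based on density) continuum model of toluene in place of the gas phase raises the barrier, counted from the separated molecules, by 4.5 kcal/mol. At B3LYP-D3(BJ)/def2-SVP, in electronic energy, the SMD (solvation model based on density) continuum model of acetonitrile in place of the gas phase raises the barrier, counted from the separated molecules, by 5.6 kcal/mol.

Which pair of frontier orbitals stands closer? The gap from the HOMO of partner B to the LUMO of partner A at B3LYP-D3(BJ)/def2-SVP, 2.9 eV, is smaller than the gap from the HOMO of partner A to the LUMO of partner B at B3LYP-D3(BJ)/def2-SVP, 5.6 eV.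

Now go to the saddle point itself, and take the bond to the ester-bearing carbon: the optimised structure has C11-C6 measuring 2.00 Å at the transition state. The forecast of 2.15 Å for C11-C6 proved 0.15 Å too long, which counts as a hit. At the other end of the alkyne you find C5-C8 measuring 2.46 Å. The forecast of 2.45 Å for C5-C8 proved 0.01 Å too short, which counts as a hit. For scale, the finished bonds come to C11-C6 measuring 1.48 Å at the product end of the path and C5-C8 measuring 1.50 Å.

How far have the bonds come at the top of the climb? One definition first: by bond order is meant the Wiberg bond order in the IAO basis, by charge the IAO charge, at B3LYP-D3(BJ)/def2-SVP. The saddle point has C11-C6 with a bond order of 0.42 at the transition state and C5-C8 with a bond order of 0.19. In the ring you see N7-N4 with a bond order of 1.57 and N9-N10 with a bond order of 1.56, and the alkyne stands at C6-C8 with a bond order of 2.39. What about the sequence? Along the path C11-C6 changes before C5-C8, and along the path the bonds change in one stage. C11-C6 has covered 40% of the way to its product bond order at the transition state, and C5-C8 has covered 18% of the way to its product bond order. The two forming bonds have made 29% of their change in bond order on average. The blind forecast that the transition state would be early holds: this is an early transition state.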